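`C/[N+:5]([O-:1])=[CH:2]/C1CC1.NC(=O)[CH:3]=[CH2:6]`

How far along its path does the saddle point of this nitrone step lie, and where does that stand among steps of its kind?

Start with the ring in which the bonds change: at the saddle point the reacting atoms O1, N5, C2, C3 and C6 form a ring of five atoms. To see where those atoms come from, read the reaction as drawn: `C/[N+:5]([O-:1])=[CH:2]/C1CC1.NC(=O)[CH:3]=[CH2:6]>>C[N:5]1[O:1][CH2:6][C@@H:3](C(N)=O)[C@@H:2]1C1CC1`. The step drawn here, read from left to right, is a 1,3-dipolar cycloaddition of a nitrone to an alkene.

Take the two molecules in turn. The nitrone is `C/[N+:5]([O-:1])=[CH:2]/C1CC1`. Its reacting unit runs O1, N5, C2: O1 bears the formal negative charge, N5 bears the formal positive charge, and a double bond joins N5 to C2. N5 also bears a methyl group. C2 bears one hydrogen and a cyclopropyl group.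

The alkene is `NC(=O)[CH:3]=[CH2:6]`. Its double bond joins C3 to C6. C6 is a methylene end with two hydrogens. C3 bears one hydrogen and a primary amide group, whose carbonyl carbon is bonded directly to C3. The amide nitrogen is attached to that carbonyl carbon and bears two hydrogens.

Now follow the atoms. Two new bonds form in this step. C2-C3 closes between the substituted carbon of the nitrone and the substituted carbon of the alkene. O1-C6 closes between the oxygen of the nitrone and the methylene end of the alkene. C2-N5 drops to a single bond, and C3-C6 drops to a single bond.

The product is `C[N:5]1[O:1][CH2:6][C@@H:3](C(N)=O)[C@@H:2]1C1CC1`. Its ring runs from N5 to O1, on to C6, C3 and C2, and back to N5. The methyl group stays on N5, the cyclopropyl group on C2 and the amide group on C3, while C6 keeps its two hydrogens. Neither N5 nor O1 has a formal charge in the product, and C2 and C3 are drawn as stereocentres. The transition state that joins the two sides is endo, with the amide carbonyl group s-cis to the reacting C3-C6 double bond. The question now is how far C2-C3 and O1-C6 have come at that point.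

Energies are electronic, at B3LYP-D3(BJ)/def2-SVP in the gas phase, counted from the complex of the two partners; how far a bond has come means the share made of its change in Wiberg bond order between the path's two ends. The step has a barrier of 13.0 kcal/mol and a reaction energy of -17.4 kcal/mol. At the saddle point C2-C3 measures 2.24 Å (bond order 0.34) and O1-C6 measures 1.92 Å (bond order 0.48). There the two forming bonds have come 42% of their way on the mean; in its class, 415 steps computed alike, the median is 39% and eight of ten lie between 30% and 42%: this step lies at the upper edge of that span, within a point of its end. Halved at the median of their reaction energies, -20.9 kcal/mol, these steps show a median of 37% at the saddle points of the more downhill half and of 41% in the other half: in this class the bonds have come less far at the saddle points of the more downhill steps; this step is of the less downhill half. From class to class: of the 87 classes computed alike, the third whose median reaction energies are the most downhill (-107.9 kcal/mol to -31.5 kcal/mol) has its classes' saddle points at a median of 27%, the middle third 39%, the third at the uphill end (-9.5 kcal/mol to +39.7 kcal/mol) 51%; this step's class, at -20.9 kcal/mol, is of the middle third; for related steps textbooks know this direction, the more downhill the earlier the saddle point, as the Hammond postulate. In this step's class the bonds have come within 9 points of the class's median in eight of ten or more of the steps: so much to allow for on a next step of the class; less far the more downhill that next step is.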